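How far along its path does the saddle point of this step lie, and how does the step stand among others of its kind?

Take the drawing as it stands: `CC(=O)[C@@:8]1(C)[CH:2]=[CH:7][CH2:9]1>>CC(=O)/[C:8](C)=[CH:2]\[CH:7]=[CH2:9]`. Start at C8, the ring carbon that carries the groups. It bears an acetyl group and a methyl group, joined to the acetyl group through the carbonyl carbon, and it has two ring neighbours, C2 and C9. Four different substituents meet on C8, so it is a stereocentre, drawn with a defined configuration. C2 and C7 are the two alkene carbons of the reactant, and each carries one hydrogen. C9 is a methylene group lying between C7 and C8. Of the reacting atoms, then, C8 holds both groups that are not hydrogen, and C2, C7 and C9 hold hydrogen alone. The carbonyl group sits next to C8 and takes no part in the list of changing bonds.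

As drawn, from left to right, this step is an electrocyclic ring opening of a cyclobutene.

The reactant is a ring of four carbons, C8, C2, C7 and C9, with one double bond in it. The product is an open chain of the same four carbons, a diene with the acetyl and methyl groups still on C8. Nothing enters or leaves, so the two structures are isomers.

Now walk round the ring. C8-C9 breaks: this is the single bond between the carbon with the two groups and the methylene carbon. It is the one bond lost, and no new bond joins atoms that were apart. C8-C2 rises to a double bond, so C8 becomes an alkene carbon and is a stereocentre no longer. C7-C9 rises to a double bond, so C9 becomes the methylene end of the chain. C2-C7 drops to a single bond, and it links the two double bonds of the diene.

Read the product along its chain from the acetyl group: the carbonyl group now stands directly on a double bond, then comes a single bond, then the second double bond. In the reactant, C8 stood between the carbonyl group and the alkene. The bond to watch along the path is C8-C9, the one that breaks.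

Counted from the minimum at the reactant end of the path, the energies are electronic, at B3LYP-D3(BJ)/def2-SVP in the gas phase; how far a bond has come is measured by the share made of its change in Wiberg bond order from end to end of the path. This step's barrier is 27.2 kcal/mol and its reaction energy -9.1 kcal/mol. The saddle point in numbers: C8-C9 2.18 Å (bond order 0.51).

The breaking bond has come 50% of its way at the saddle point; the 210 steps of its class computed alike show a median of 45%, eight of ten between 41% and 49%: this step lies at the upper edge of that span, within a point of its end. Of these steps the half with a reaction energy of -9.5 kcal/mol or under has its saddle points at a median of 46%, the other half at 43%: 3 points apart, the more downhill half the further along, but step by step no tie bears it out (a correlation of +0.08 between reaction energy and progress): in this class the two halves do not part clearly; this step is of the less downhill half. Three classes computed alike, in the order of their median reaction energies, each with that median and with the median of how far the bonds have come at its saddle points: 273 steps of the kind a 1,3-dipolar cycloaddition of a nitrile imine to an alkene: -56.0 kcal/mol, 23%; 90 steps of the kind a [3,3]-sigmatropic rearrangement of an allylic imidate to an amide (the Overman type): -19.1 kcal/mol, 45%; this step's own class, 210 steps: -9.5 kcal/mol, 45%. Eight of ten or more of the steps of this step's class keep within 4 points of its median; allow for as much on a next step of the class.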